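Which bonds have to be made and broken in `C[N-:7][N+:3]#[C:2]C(F)(F)F.C1CC1[C:1]#[CH:8]>>C[n:7]1[n:3][c:2](C(F)(F)F)[cH:8][c:1]1C1CC1`, and between which labelled atoms?

The step drawn here, read from left to right, is a 1,3-dipolar cycloaddition of a nitrile imine to an alkyne.

Two bonds form: C2-C8 and N7-C1. No pair of atoms bonded on the left stands apart on the right, yet the triple bonds between C2 and N3 and between C1 and C8 are gone, and each of these pairs is a ring bond in the product.

What are the two molecules on the left? In `C[N-:7][N+:3]#[C:2]C(F)(F)F`, the chain N7, N3, C2 carries the formal charges: negative on N7 and positive on N3, with N3 triple-bonded to C2. The alkyne `[CH:8]#[C:1]C1CC1` is terminal, with its triple bond between C1 and C8.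

What stands on the right? The product `C[n:7]1[n:3][c:2](C(F)(F)F)[cH:8][c:1]1C1CC1` is a pyrazole, a five-membered ring of N7, N3, C2, C8 and C1, and it carries no formal charges.

What sits at the reacting atoms? The new bond C2-C8 joins the carbon bearing the trifluoromethyl group to the alkyne carbon bearing the hydrogen. The new bond N7-C1 joins the nitrogen bearing the methyl group to the alkyne carbon bearing the cyclopropyl ring.

Reaction energies are differences between the separate, relaxed molecules of the two sides; only the level of the energy changes: the geometries are those of B3LYP-D3(BJ)/def2-SVP; all energies are electronic energies in the gas phase.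

This step's reaction energy reads -117.2 kcal/mol at B3LYP-D3(BJ)/def2-SVP and -108.0 kcal/mol at B3LYP-D3(BJ)/def2-TZVP; the shift is +9.2 kcal/mol.

Within the class, over 384 counted steps, shifts run from +7.9 kcal/mol to +10.2 kcal/mol in eight cases of ten, with a median of +8.7 kcal/mol; this step, one of those counted, lies inside that span.

For a further step in this class, add 8.7 kcal/mol to the value at B3LYP-D3(BJ)/def2-SVP, and the result estimates its reaction energy at B3LYP-D3(BJ)/def2-TZVP, allowing 1.5 kcal/mol (how far the span above reaches from its median); what the margin covers is the shift's spread among the counted steps, not the error of either level.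

On this step: -117.2 kcal/mol plus 8.7 kcal/mol gives -108.5 kcal/mol; the value computed at B3LYP-D3(BJ)/def2-TZVP is -108.0 kcal/mol, a gap of 0.5 kcal/mol, inside the margin.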